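`C/[CH:8]=[N+:6](/C)[O-:2].C[C:7](C(F)(F)F)=[CH2:1]>>C[C@H:8]1[N:6](C)[O:2][CH2:1][C@@:7]1(C)C(F)(F)F`

`C/[CH:8]=[N+:6](/C)[O-:2].C[C:7](CO)=[CH2:1]>>C[C@H:8]1[N:6](C)[O:2][CH2:1][C@@:7]1(C)CO`

Read from left to right, both reactions drawn here are of one class: each is a 1,3-dipolar cycloaddition of a nitrone to an alkene.

Same in both the trifluoromethyl member and the hydroxymethyl member: the nitrone, with C8 double-bonded to N6, a formal positive charge on N6 and a formal negative charge on O2. It has one methyl group on C8 and another on N6, and C8 also carries one hydrogen. The alkene has its double bond between C7 and C1, with C1 a plain methylene end and C7 carrying a methyl group and one further group. Two bonds form, C8-C7 and O2-C1. In the same step C8-N6 drops to a single bond, and so does C7-C1. As drawn, no bond breaks outright, and the formal charges on N6 and O2 are gone in the product. The one change between the two reactions is that further group on C7: a trifluoromethyl group in the trifluoromethyl member, a hydroxymethyl group in the hydroxymethyl member. It sits directly on C7, an atom of the new C8-C7 bond. Each product is a saturated five-membered ring of O2, N6, C8, C7 and C1. In it, C7 has four carbon neighbours: C8, C1, the methyl group and the changed group.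

The level B3LYP-D3(BJ)/def2-SVP and the gas phase apply to every barrier here; both members' barriers are counted from the separated molecules; both kinds of energy rest on the geometries computed at B3LYP-D3(BJ)/def2-SVP, and the harmonic frequencies are computed there too; at 1.0 kcal/mol or less a gap counts as too close to call; zero-point-corrected means that the zero-point energy of the harmonic vibrations is added to the electronic energy.

The trifluoromethyl member comes to a barrier of 11.0 kcal/mol in electronic energy, the hydroxymethyl member to one of 14.4 kcal/mol: the trifluoromethyl member has the lower barrier, by 3.4 kcal/mol.

In the zero-point-corrected energy the barrier is 12.8 kcal/mol for the trifluoromethyl member and 16.4 kcal/mol for the hydroxymethyl member, a gap of 3.6 kcal/mol with the trifluoromethyl member as the lower.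

The barriers move by +1.8 kcal/mol for the trifluoromethyl member and by +2.0 kcal/mol for the hydroxymethyl member between electronic energy and the zero-point-corrected energy; taken as the hydroxymethyl member's barrier less the trifluoromethyl member's, the gap is +3.4 kcal/mol in electronic energy and +3.6 kcal/mol in the zero-point-corrected energy, a move of 0.2 kcal/mol.

For the 348 pairs counted in this class, which 443 reactions make up, 1.5 kcal/mol is the median size of a barrier's move and 0.2 kcal/mol that of a gap's; eight of ten gaps move by 0.5 kcal/mol or less; 252 of the pairs have a gap that is called in electronic energy: in the zero-point-corrected energy the order is kept in 241 of these, turned round in none and too close to call in 11; this pair is one of those counted.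

If a further pair of this class is in question, the gap in the zero-point-corrected energy is estimated as the gap in electronic energy, plus or minus 0.5 kcal/mol in eight cases of ten; a barrier by itself moves by 1.5 kcal/mol in the median, at least twice as far as a gap (0.2 kcal/mol); these numbers leave aside how near the harmonic treatment comes to the truth.

This pair's own move of the gap, 0.2 kcal/mol, lies within the 0.5 kcal/mol that covers eight cases of ten; the order of the two holds, with the trifluoromethyl member the lower in electronic energy as in the zero-point-corrected energy.

How often such an estimate holds was counted on some computed cases of the class; for further cases it may hold less often.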